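The same two molecules start both paths: `CC(C)/[CH:8]=[N+:5](\C)[CH2-:1]` and the alkyne `C[C:6]#[CH:3]`. What differs is which end of the alkyne meets which end of the other partner.

Read the labels. In the three-atom partner, C8 carries an isopropyl group and a hydrogen and is double-bonded to N5. N5 carries a methyl group and the formal positive charge. C1 is a methylene end joined to N5, and it carries the formal negative charge. In the alkyne, C6 carries a methyl group and C3 carries a hydrogen. Both ends of the three-atom partner, C8 and C1, have to find a carbon of the alkyne, so a ring of five atoms closes: C8, N5, C1 and the two alkyne carbons. Two bonds form on each path, and the alkyne carbons can be paired off in two ways.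

On the substituted carbon at substituted carbon path, `CC(C)/[CH:8]=[N+:5](\C)[CH2-:1].C[C:6]#[CH:3]>>CC(C)[C@@H:8]1[N:5](C)[CH2:1][CH:3]=[C:6]1C`, C8-C6 forms and C1-C3 forms. The product is `CC1=CCN(C)[C@H]1C(C)C`, with the carbon bearing isopropyl bonded directly to the carbon bearing methyl. On the substituted carbon at unsubstituted carbon path, `CC(C)/[CH:8]=[N+:5](\C)[CH2-:1].C[C:6]#[CH:3]>>CC(C)[C@H:8]1[N:5](C)[CH2:1][C:6](C)=[CH:3]1`, C8-C3 forms and C1-C6 forms. The product is `C[C:6]1=[CH:3][C@@H:8](C(C)C)[N:5](C)[CH2:1]1`, with C3, the carbon that carries a hydrogen, between the carbon bearing isopropyl and the carbon bearing methyl. The old bonds change alike on both paths: C8-N5 drops to a single bond, and the triple bond between C6 and C3 ends up a double bond.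

Which pairing has the smaller barrier? Do the two ring products differ in energy? And what do the two transition states look like side by side?

Start with the path that joins the two substituted carbons, and follow the two new contacts up to the saddle point. There the optimised structure has 2.67 Å for C8-C6 and 2.47 Å for C1-C3 at the transition state of the substituted carbon at substituted carbon path. The reacting atoms form a ring of five atoms at this point. Now take the other pairing, where the carbon bearing isopropyl meets the carbon with the hydrogen. Its saddle point has 2.58 Å for C8-C3 and 2.54 Å for C1-C6 at the transition state of the substituted carbon at unsubstituted carbon path, again with a ring of five reacting atoms.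

How high does each saddle point stand? The setting, unless another is named: electronic energy, ωB97M-V/def2-TZVP//B3LYP-D3(BJ)/def2-SVP, the gas phase, with a barrier measured from the separated molecules. Between the two paths, going from the substituted carbon at substituted carbon path to the substituted carbon at unsubstituted carbon path lowers the barrier in electronic energy above the separated molecules at ωB97M-V/def2-TZVP//B3LYP-D3(BJ)/def2-SVP in the gas phase by 1.3 kcal/mol, from 1.1 kcal/mol to -0.2 kcal/mol. The substituted carbon at unsubstituted carbon path is favoured over the substituted carbon at substituted carbon path, of the paths computed.

What sets the two saddle points apart? As for the terms used from here on, the bond orders are of Wiberg's kind, in the IAO basis and the charges are IAO charges, at B3LYP-D3(BJ)/def2-SVP. Begin with the two forming bonds on each path. Within the path that joins the two substituted carbons, C1-C3 at the transition state of the substituted carbon at substituted carbon path, 2.47 Å, is shorter than C8-C6, 2.67 Å. On the rival path, C1-C6 at the transition state of the substituted carbon at unsubstituted carbon path, 2.54 Å, is shorter than C8-C3, 2.58 Å. How do the two new bonds stand against each other on that rival path? At the transition state of the substituted carbon at unsubstituted carbon path, C1-C6 and C8-C3 are about equally far along. And where along the way does each saddle point lie? The transition state is early in both paths.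

Next comes the charge on the reacting carbons, path by path. On the end carbons of the three-atom partner, the calculation has -0.17 e on C8 at the transition state of the substituted carbon at substituted carbon path and -0.31 e on C1. The rival structure has -0.15 e on C8 at the transition state of the substituted carbon at unsubstituted carbon path and -0.33 e on C1. On the alkyne carbons, the structure joining the two substituted carbons has -0.07 e on C6 at the transition state of the substituted carbon at substituted carbon path and -0.26 e on C3. The rival structure has -0.05 e on C6 at the transition state of the substituted carbon at unsubstituted carbon path and -0.28 e on C3.

That leaves the two ring products. The reaction energy in electronic energy between the separate, relaxed molecules of the two sides at ωB97M-V/def2-TZVP//B3LYP-D3(BJ)/def2-SVP in the gas phase on the substituted carbon at substituted carbon path, -91.6 kcal/mol, and that on the substituted carbon at unsubstituted carbon path, -91.9 kcal/mol, are about the same. A second pair of barriers stands beside these: the barrier in electronic energy above the separated molecules at B3LYP-D3(BJ)/def2-SVP in the gas phase on the substituted carbon at unsubstituted carbon path, -2.3 kcal/mol, is lower than that on the substituted carbon at substituted carbon path, -1.1 kcal/mol.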